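Student: What stands on each side of `Fc1ccccc1[C:3](=[O:4])[SiH3:2]>>Fc1ccccc1[C:3][O:4][SiH3:2]`, and what margin do I keep for a further step of the same class?

Tutor: Start on the left, at C3, the carbonyl carbon. Three partners sit on it: O4 through a double bond, the silyl group through Si2, and a benzene ring through one of its carbons. Si2 carries three hydrogens, and C3 is its fourth neighbour. The ring has a fluorine on the carbon next to the one bearing C3, the ortho position. As drawn, from left to right, this step is a 1,2-shift of silicon from carbon to oxygen in an acylsilane.

The reactant is the acylsilane on the left. The product is an isomer of it, a carbene: C3 carries no hydrogen, and its two neighbours are the ring carbon and O4. Now take the bonds one at a time. Si2-O4 is the new bond on the product side, and it places the silyl group on oxygen. Si2-C3 is gone, as Si2 passes from C3 to O4. C3-O4 drops to a single bond. In the reactant O4 has one neighbour, C3; in the product it has two, C3 and Si2, and it stands as a bridge between them. C3 has three neighbours on the left and two on the right.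

The energies are electronic, in the gas phase; only the level of the energy changes: the geometries are those of B3LYP-D3(BJ)/def2-SVP; reaction energies are differences between the reactant and the product, each at its lowest located minimum. The reaction energy of this step is 27.3 kcal/mol at M06-2X/def2-TZVP, 27.9 kcal/mol at ωB97M-V/def2-TZVP; the shift is +0.6 kcal/mol. For this class (105 counted steps), the shift has its median at +0.6 kcal/mol; +0.3 kcal/mol to +0.8 kcal/mol holds eight of ten; this step is among those counted and lies inside that span. As to a further step of the class, add 0.6 kcal/mol to the value at M06-2X/def2-TZVP, and the result estimates its reaction energy at ωB97M-V/def2-TZVP, allowing 0.3 kcal/mol (how far the span above reaches from its median); what the margin covers is the shift's spread among the counted steps, not the error of either level. On this step 27.3 kcal/mol plus 0.6 kcal/mol gives 27.9 kcal/mol, which is the value computed at ωB97M-V/def2-TZVP to the tenth.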